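`CC(C)(C)/[N:5]=[N+:6](/C)[O-:9].[CH2:4]=[CH2:3]`

A tert-butyl group is bonded to N5 in `CC(C)(C)/[N:5]=[N+:6](/C)[O-:9]`, and a methyl group and the oxygen O9 are bonded to N6. The central carbon of the tert-butyl group carries three methyl groups and no hydrogen. N5 and N6 are joined by a double bond, N6 bears the formal positive charge and O9 the formal negative charge, so the chain N5, N6, O9 has N5 and O9 as its two ends. The other reactant, `[CH2:4]=[CH2:3]`, carries nothing but hydrogen on C3 and C4, so no substituent tells its two carbons apart. The reaction as drawn is `CC(C)(C)/[N:5]=[N+:6](/C)[O-:9].[CH2:4]=[CH2:3]>>CC(C)(C)[N:5]1[N:6](C)[O:9][CH2:3][CH2:4]1`.

Reading across the arrow, each end of the chain takes up one carbon: N5-C4 forms and O9-C3 forms. Two bonds form and none breaks. N5-N6 drops to a single bond, and C4-C3 drops to a single bond. The link N6-O9 is drawn as a single bond on both sides of the arrow. The tert-butyl group stays on N5 and the methyl group stays on N6, and neither group takes part in a bond change. In `CC(C)(C)[N:5]1[N:6](C)[O:9][CH2:3][CH2:4]1` no atom bears a formal charge, and the drawn molecule holds a five-membered ring of two nitrogens, one oxygen and two carbons, with N6 between N5 and O9 and the two methylene groups between O9 and N5. At the transition state the reacting atoms form a ring of five atoms. How high is the barrier to this ring closure?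

Energies are electronic, at B3LYP-D3(BJ)/def2-SVP; the barrier is counted from the complex of the two partners; each number in a solvent rests on single points at the gas-phase geometries and is set against the gas phase; 0.5 kcal/mol or less counts as about the same. The calculation finds a barrier of 28.0 kcal/mol in the gas phase for this ring closure. Acetonitrile raises the barrier by 0.4 kcal/mol in the conductor-like model and lowers it by 0.3 kcal/mol in SMD: both count as about the same as in the gas phase. Toluene raises the barrier by 0.2 kcal/mol in the conductor-like model and lowers it by 0.4 kcal/mol in SMD: both count as about the same as in the gas phase. Between the two solvents in the conductor-like model the barrier differs by 0.2 kcal/mol, which counts as about the same. The charges are IAO charges. The labelled atoms are N5, N6 and O9 of the chain and the two carbons C3 and C4, and at them N5-C4 and O9-C3 form and N5-N6 and C4-C3 each drop to a single bond. Signs aside, the labelled atoms bear 0.34 e less charge at the transition state than at the reactant end of the path. Take 100 steps computed alike whose labelled atoms bear over 0.10 e less charge, signs aside, at the transition state: acetonitrile in the conductor-like model lowers the barrier in 31 of them, leaves it about the same in 36 and raises it in 33; this step is among the 36 with about the same barrier; in SMD acetonitrile leaves this step's barrier about the same.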